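`C/[CH:9]=[N+:2](/C)[O-:8].CC[CH:5]=[C:1](C)C`

C9 of the nitrone `C/[CH:9]=[N+:2](/C)[O-:8]` carries a methyl group and a hydrogen and is joined by a double bond to N2. N2 carries a second methyl group and the formal positive charge, and its other neighbour, O8, carries the formal negative charge. The alkene `CC[CH:5]=[C:1](C)C` has two different ends: C5 carries an ethyl group and a hydrogen, whereas C1 carries two methyl groups and no hydrogen. The product is drawn as `CC[C@@H:5]1[C@H:9](C)[N:2](C)[O:8][C:1]1(C)C`, a neutral molecule with a ring of five atoms. Walking round that ring leads from C1 to O8, from O8 to N2, from N2 to C9, from C9 to C5 and from C5 back to C1. The substituents named above stay on their atoms: the methyl group on C9, the methyl group on N2, the ethyl group on C5 and both methyl groups on C1. Two bonds form, C9-C5 and O8-C1. The drawing thus pairs the alkene end bearing a hydrogen with the carbon end of the nitrone, and the alkene end bearing two methyl groups with the oxygen. C9-N2 drops to a single bond, and C5-C1 drops to a single bond.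

The step drawn here, read from left to right, is a 1,3-dipolar cycloaddition of a nitrone to an alkene. In the calculation the transition state is exo, with the ethyl group as the reference, and its reacting atoms form a ring of five.

Each point of the path described here comes with its energy and with the state of the two new bonds. Unless something else is named, an energy here is an electronic energy at B3LYP-D3(BJ)/def2-SVP in the gas phase and a barrier is counted from the complex of the two partners. By bond order is meant the Wiberg bond order in the IAO basis. The atoms to look at are C9 with C5, and O8 with C1. Once 2% of the stretch of the path in which the bonds change lies behind, the electronic energy at B3LYP-D3(BJ)/def2-SVP in the gas phase has come to 10.0 kcal/mol above the complex of the two partners; C9-C5 measures 2.76 Å (bond order 0.05), O8-C1 measures 2.56 Å (0.05).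

Where does the transition state lie? The transition state lies at 46% of the stretch of the path in which the bonds change. How high does it stand? The climb to it comes out as a barrier of 20.8 kcal/mol at B3LYP-D3(BJ)/def2-SVP in the gas phase, in electronic energy, above the complex of the two partners. Beside it stands a barrier of 24.4 kcal/mol at ωB97M-V/def2-TZVP//B3LYP-D3(BJ)/def2-SVP in the gas phase, in electronic energy, above the complex of the two partners. How far have the two forming bonds come there? At the transition state the two forming bonds stand, on average, at 37% of their change in bond order; under 40% counts as early and over 60% as late, so it is early; the per cent of the stretch measures something else, the place on the way. The path has a single stage.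

Beyond the transition state, the bonds to look at are again C9-C5 and O8-C1. Once 73% of the stretch of the path in which the bonds change lies behind, the electronic energy at B3LYP-D3(BJ)/def2-SVP in the gas phase has come to 10.6 kcal/mol above the complex of the two partners; C9-C5 measures 1.87 Å (bond order 0.76), O8-C1 measures 1.90 Å (0.61). At 73% of that stretch the path is not yet at its end: the energy there lies 29.0 kcal/mol above the minimum at the product end of the path. The calculation gives a -18.4 kcal/mol reaction energy at B3LYP-D3(BJ)/def2-SVP in the gas phase, in electronic energy, between the minima at the two ends of the path.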